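`N#CC[C@@H:7]1C[CH:8]=[CH:6][CH:1]=[CH:2]1`

Two bonds to hydrogen carry this step: H7-C7 breaks and H7-C8 forms. Around them the double bonds have to be redrawn. C7-C2 rises to a double bond and C2-C1 drops to a single bond. C1-C6 rises to a double bond and C6-C8 drops to a single bond.

The starting material is `N#CC[C@H]1C=CC=CC1`, with labels `N#CC[C@@H:7]1C[CH:8]=[CH:6][CH:1]=[CH:2]1`. It is a six-membered ring holding a diene, and the cyanomethyl group hangs on C7, the ring carbon that also bears H7. C7 is joined to C2, one end of the diene. C8 is the other end of the diene, and a ring methylene links it back to C7. The hydrogen leaves one terminus of the five-carbon chain C7, C2, C1, C6, C8 and arrives at the other. The product is `N#CC[C:7]1=[CH:2][CH:1]=[CH:6][CH2:8]C1`, again a cyclohexadiene, now with the cyanomethyl group on a double-bond carbon and with the former H7 on C8.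

The saddle point and the minima on both sides were optimised at B3LYP-D3(BJ)/def2-SVP; each other level named below was then applied to those structures as they stood.

A chemist who reads a barrier in a paper reads a barrier at some level. How high is this one at the level of the geometries? What do the two other levels make of the same hydrogen shift? And what is the energy balance between two dienes that differ only in where the hydrogen and the double bonds are placed?

A word on conventions comes before any energy: unless something else is named, an energy here is an electronic energy at B3LYP-D3(BJ)/def2-SVP in the gas phase, and a barrier is counted from the reactant at its lowest located minimum.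

For the hydrogen shift itself, keeping the structures of the saddle point and of the minima on both sides as B3LYP-D3(BJ)/def2-SVP gave them, the barrier in electronic energy above the reactant at its lowest located minimum in the gas phase is 42.8 kcal/mol at B3LYP-D3(BJ)/def2-SVP, 40.9 kcal/mol at PBE0-D3(BJ)/def2-SVP and 44.7 kcal/mol at ωB97M-V/def2-TZVP.

Now the balance between the two sides. With the geometries' own level the calculation finds a reaction energy in electronic energy between the separate, relaxed molecules of the two sides at B3LYP-D3(BJ)/def2-SVP in the gas phase that comes to -0.9 kcal/mol. Next to it stands a reaction energy in electronic energy between the separate, relaxed molecules of the two sides at PBE0-D3(BJ)/def2-SVP//B3LYP-D3(BJ)/def2-SVP in the gas phase that comes to -1.0 kcal/mol. The third level yields a reaction energy in electronic energy between the separate, relaxed molecules of the two sides at ωB97M-V/def2-TZVP//B3LYP-D3(BJ)/def2-SVP in the gas phase that comes to -0.4 kcal/mol.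

What remains is the distance of each other barrier from the reference value. In electronic energy in the gas phase, the change from B3LYP-D3(BJ)/def2-SVP to PBE0-D3(BJ)/def2-SVP//B3LYP-D3(BJ)/def2-SVP lowers the barrier, counted from the reactant at its lowest located minimum, by 1.9 kcal/mol. In electronic energy in the gas phase, the change from B3LYP-D3(BJ)/def2-SVP to ωB97M-V/def2-TZVP//B3LYP-D3(BJ)/def2-SVP raises the barrier, counted from the reactant at its lowest located minimum, by 1.9 kcal/mol.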